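In `[CH2:6]=[CH:8][C@@H:5]([O:4][C:1]#[N:9])c1cccc(OC)c1` the carbon C5 carries three groups: the methoxy-substituted phenyl ring, the vinyl group made of C8 and C6, and the oxygen O4 of a cyanate unit, in which O4 is tied to C1 and C1 to the terminal nitrogen N9. The product `COc1cccc(/[CH:5]=[CH:8]\[CH2:6][N:9]=[C:1]=[O:4])c1` has the same atoms in another connectivity, with N9 on the former vinyl terminus C6 and the isocyanate unit at the end of the chain. Reading the two drawings side by side, N9-C6 forms and O4-C5 breaks. Within the allyl part, C5-C8 rises to a double bond, while C8-C6 drops to a single bond. Within the cyanate part, C1-O4 rises to a double bond, and the triple bond N9-C1 is drawn as a double bond in the product. At the saddle point the reacting atoms form a ring of six atoms: C1, O4, C5, C8, C6 and N9.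

The drawings say nothing about energies. How high does the saddle point lie above the reactant, and how does the answer depend on the level at which the energy is evaluated? A convention is needed before any value: the level is B3LYP-D3(BJ)/def2-SVP in the gas phase and the energies are given in electronic energy, unless something else is named; a barrier is counted from the reactant at its lowest located minimum. The saddle point and the minima on both sides were optimised at that level, and every other level enters as a single-point energy on those structures. For the geometry's own level the calculation gives a barrier in electronic energy above the reactant at its lowest located minimum at B3LYP-D3(BJ)/def2-SVP in the gas phase that comes to 12.9 kcal/mol, accompanied by a -32.2 kcal/mol reaction energy in electronic energy between the separate, relaxed molecules of the two sides at B3LYP-D3(BJ)/def2-SVP in the gas phase.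

What does the dispersion term contribute here? With the term left out, the result is a barrier in electronic energy above the reactant at its lowest located minimum at B3LYP/def2-SVP//B3LYP-D3(BJ)/def2-SVP in the gas phase that comes to 13.7 kcal/mol; at B3LYP-D3(BJ)/def2-SVP, in electronic energy, the D3(BJ) dispersion term moves the barrier, counted from the reactant at its lowest located minimum, by 0.7 kcal/mol, which counts as about the same. What follows from the other basis set with the dispersion term retained? This single point yields a barrier in electronic energy above the reactant at its lowest located minimum at B3LYP-D3(BJ)/6-31G(d)//B3LYP-D3(BJ)/def2-SVP in the gas phase that comes to 11.6 kcal/mol, and in electronic energy in the gas phase, the change from B3LYP-D3(BJ)/def2-SVP to B3LYP-D3(BJ)/6-31G(d)//B3LYP-D3(BJ)/def2-SVP lowers the barrier, counted from the reactant at its lowest located minimum, by 1.3 kcal/mol. With that basis set and the bare functional one obtains a barrier in electronic energy above the reactant at its lowest located minimum at B3LYP/6-31G(d)//B3LYP-D3(BJ)/def2-SVP in the gas phase that comes to 12.4 kcal/mol; in electronic energy in the gas phase, the change from B3LYP-D3(BJ)/def2-SVP to B3LYP/6-31G(d)//B3LYP-D3(BJ)/def2-SVP moves the barrier, counted from the reactant at its lowest located minimum, by 0.6 kcal/mol, which counts as about the same.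

The remaining two levels share a different functional. For the first of them, in electronic energy in the gas phase, the change from B3LYP-D3(BJ)/def2-SVP to M06-2X/6-31G(d)//B3LYP-D3(BJ)/def2-SVP raises the barrier, counted from the reactant at its lowest located minimum, by 8.5 kcal/mol. For the second, in electronic energy in the gas phase, the change from B3LYP-D3(BJ)/def2-SVP to M06-2X/def2-TZVP//B3LYP-D3(BJ)/def2-SVP raises the barrier, counted from the reactant at its lowest located minimum, by 7.6 kcal/mol. Outside that comparison, for steps of this kind the more reliable ωB97M-V/def2-TZVP puts the reaction energy about 6 kcal/mol higher than B3LYP-D3(BJ)/def2-SVP does, which would make it about -26 kcal/mol for this step. ωB97M-V/def2-TZVP also gives this step a barrier of 18.7 kcal/mol.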